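On the left of `CCC(=O)[C:6]1=[C:9](C)[CH2:5][S:7](=O)(=O)[CH2:3]1>>CCC(=O)[C:6]([C:9](C)=[CH2:5])=[CH2:3].O=[S:7]=O`, a propanoyl group sits on C6 and a methyl group on C9, the two carbons of the double bond in the ring. As drawn, from left to right, this step is a cheletropic loss of sulfur dioxide from a 3-sulfolene to a diene. The reactant is a five-membered ring of one sulfur and four carbon atoms: S7 is bonded to the methylene carbons C3 and C5, C3 is bonded to C6, and C5 is bonded to C9. S7 also bears two oxygen atoms, each doubly bonded to it, and both remain on it in the step. C3 and C5 each carry two hydrogen atoms and no substituent. The carbonyl carbon of the ketone is bonded directly to C6 and bears an ethyl group. C3 therefore stands next to the carbon with the ketone and C5 next to the carbon with the methyl group, and the two methylene carbons on S7 differ as drawn. The carbonyl group, the ethyl group and the methyl group are the same on both sides of the arrow. Two bonds break in this step, C5-S7 and C3-S7, and S7 departs with its two oxygen atoms as sulfur dioxide, `O=S=O`. The other three changes are between carbon atoms: C5-C9 rises to a double bond, C6-C3 rises to a double bond, and C9-C6 drops to a single bond. In `[CH2:5]=[C:9](C)[C:6](=[CH2:3])C(=O)CC` the ring is gone: C5 and C3 are now terminal methylene carbons, with C9 keeping the methyl group and C6 the propanoyl group. Gas phase, electronic energies, barriers from the reactant at its lowest located minimum; the geometries come from B3LYP-D3(BJ)/def2-SVP. This step's barrier is 21.1 kcal/mol at B3LYP-D3(BJ)/def2-SVP and 35.0 kcal/mol at ωB97M-V/def2-TZVP: it moves by +13.9 kcal/mol. In its class, 477 steps computed alike, the same change comes to +14.2 kcal/mol in the median and to between +13.2 kcal/mol and +15.4 kcal/mol in eight of ten: this step lies inside that span. A next step of this class computed alike: its barrier at B3LYP-D3(BJ)/def2-SVP plus the class's median, give or take 1.2 kcal/mol, is what to expect at ωB97M-V/def2-TZVP: it held in eight of ten or more of these steps. For this step too the sum came within the allowance: 35.3 kcal/mol, 0.3 kcal/mol from its barrier at ωB97M-V/def2-TZVP.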